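The bonds to be made in `[CH2:9]=[NH+:7][CH2-:8].CC(C)O[CH:5]=[C:2](C)C>>CC(C)O[C@@H:5]1[CH2:8][NH:7][CH2:9][C:2]1(C)C` are C9-C2 and C8-C5. As drawn, from left to right, this step is a 1,3-dipolar cycloaddition of an azomethine ylide to an alkene. The ylide `[CH2:9]=[NH+:7][CH2-:8]` is a chain of three heavy atoms: C9, a methylene end, is joined by a double bond to N7, which bears one hydrogen and the formal positive charge, and N7 is joined by a single bond to C8, a methylene end with the formal negative charge. The alkene `CC(C)O[CH:5]=[C:2](C)C` has its double bond between C5 and C2. C5 bears one hydrogen and the isopropoxy group, attached through its oxygen; C2 bears two methyl groups. In the new bonds, C9 of the ylide meets the dimethyl-bearing C2, and C8 meets the oxygen-bearing C5. C9-N7 drops to a single bond, and C2-C5 drops to a single bond. The product `CC(C)O[C@@H:5]1[CH2:8][NH:7][CH2:9][C:2]1(C)C` is a neutral five-membered ring of C5, C8, N7, C9 and C2, with a hydrogen on N7, and both formal charges are gone. C5 is the one stereocentre drawn in it. Barriers are heights above the separated molecules; no structure was relaxed in a solvent model: each such model acts on the gas-phase geometries as they are; the barriers told here are electronic energies, all at B3LYP-D3(BJ)/def2-SVP. In the gas phase this step's barrier is 2.4 kcal/mol; in a conductor-like polarizable continuum model of acetonitrile it is 5.0 kcal/mol, and the shift is +2.6 kcal/mol. Taking the 168 counted steps of the class together, this change of medium moves the barrier by +2.4 kcal/mol in the median; +1.6 kcal/mol to +3.5 kcal/mol covers eight of ten steps; this step does not belong to those counted and lies within that span. Where a further step of this class comes in, add 2.4 kcal/mol to the value in the gas phase, and the result estimates that step's barrier in the conductor-like model of acetonitrile; the margin that goes with the estimate is 1.1 kcal/mol, the span's greatest distance from the median; the margin is as wide as the shift scatters in the class and says nothing of a model's accuracy. For the step at hand, 2.4 kcal/mol plus 2.4 kcal/mol gives 4.8 kcal/mol, and the calculation in the conductor-like model of acetonitrile has 5.0 kcal/mol, a distance of 0.2 kcal/mol, inside the margin; without the 2.4 kcal/mol of the rule the gap is 2.6 kcal/mol.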